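`C[C:6](C)=[C:9](O)/[N:3]=[CH:7]/N`

Which bonds among C6, C7, C9 and N3 have to be made and broken in `C[C:6](C)=[C:9](O)/[N:3]=[CH:7]/N>>C[C:6]1(C)[C:9](O)=[N:3][C@H:7]1N`?

The steps of one class all share one pattern of changing bonds between the same elements; in this step a carbon-carbon bond forms, a carbon-nitrogen single bond becomes a double bond, a carbon-carbon double bond becomes a single bond and a carbon-nitrogen double bond becomes a single bond; the members are steps that start from one molecule, taken from a public data set and computed anew. Of a structure only the changing bonds, and which of them have an atom in common, decide on membership; 10 non-hydrogen atoms is the largest member's size.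

What does the reactant hold at these atoms? It is an open chain in which C6 is doubly bonded to C9, C9 singly bonded to N3, and N3 doubly bonded to C7. C6 carries two methyl groups. C9 carries a hydroxyl group. C7 carries one hydrogen and an amino group, and N3 carries nothing beyond its two neighbours in the chain.

Where does the new bond go? C6 and C7 stand at the two ends of this chain, with C9 and N3 between them. C6-C7 forms between these ends, so a ring closes.

What becomes of the bonds between them? C9-C6 drops to a single bond, C9-N3 rises to a double bond, and C7-N3 drops to a single bond.

What is new in the product? Its ring consists of C6, C7, N3 and C9. C6 now bears two methyl groups and two ring neighbours; C7 is a stereocentre bearing hydrogen and the amino group; C9 bears the hydroxyl group and shares the ring's one double bond with N3.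

Gas phase, electronic energies, barriers from the minimum at the reactant end of the path; the geometries come from B3LYP-D3(BJ)/def2-SVP.

The barrier of this step: 33.6 kcal/mol at B3LYP/def2-SVP; 32.9 kcal/mol at B3LYP-D3(BJ)/def2-SVP; the move, -0.7 kcal/mol. The class's own record, 289 steps computed alike: a median move of -0.3 kcal/mol, eight of ten from -0.8 kcal/mol to +0.1 kcal/mol: this step lies inside that span. The class's median move is small, -0.3 kcal/mol, so it is the allowance that counts; what carries over to a next step computed alike is the barrier at B3LYP/def2-SVP plus the class's median, with an allowance of 0.5 kcal/mol, as an estimate of the barrier at B3LYP-D3(BJ)/def2-SVP: it held in eight of ten or more of these steps. Left as it stands, this step's 33.6 kcal/mol at B3LYP/def2-SVP lies 0.7 kcal/mol from its barrier at B3LYP-D3(BJ)/def2-SVP; adding the median gives 33.3 kcal/mol and leaves 0.4 kcal/mol: within the allowance. This step is one of the 289 steps counted.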